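`CC(C)O/[CH:7]=[CH:1]/[O:6][CH2:2][CH:3]=[CH2:9]`

I start with the ring. Six atoms take part: C1, O6, C2, C3, C9, C7. I trace them in `CC(C)O/[CH:7]=[CH:1]/[O:6][CH2:2][CH:3]=[CH2:9]`. C7 is double-bonded to C1. C1 carries O6. O6 is tied to the methylene C2. C2 is joined to C3, and C3 is double-bonded to the terminal C9. That is a chain of six, open between its two ends, C7 and C9.

Now I read the product, `CC(C)O[C@H:7]([CH2:9][CH:3]=[CH2:2])[CH:1]=[O:6]`. C7-C9 forms. O6-C2 breaks. C1-O6 rises to a double bond, and C1 becomes an aldehyde carbon. C2-C3 rises to a double bond. C7-C1 drops to a single bond. C3-C9 drops to a single bond. The isopropoxy group stays on C7 throughout, and C7 ends as a stereocentre. At the saddle point the reacting atoms form a ring of six atoms, and its shape is a boat.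

I commit to that map. Now the questions. How high is the barrier? Does one saddle point give one number, or several? What does each level make of the same geometries? What does a medium do to it?

I need a convention before any energy: energies are given in electronic energy at ωB97M-V/def2-TZVP//B3LYP-D3(BJ)/def2-SVP in the gas phase, unless something else is named, and a barrier is counted from the reactant at its lowest located minimum. On those terms the saddle point has a barrier of 34.5 kcal/mol in electronic energy above the reactant at its lowest located minimum at ωB97M-V/def2-TZVP//B3LYP-D3(BJ)/def2-SVP in the gas phase.

Next I keep the structures and vary the level: with the saddle point and the minima on both sides kept as optimised at B3LYP-D3(BJ)/def2-SVP, the barrier in electronic energy above the reactant at its lowest located minimum in the gas phase comes to 27.0 kcal/mol at B3LYP-D3(BJ)/def2-SVP, 35.6 kcal/mol at M06-2X/6-31G(d), 35.2 kcal/mol at ωB97X-D/def2-SVP and 34.5 kcal/mol at ωB97M-V/def2-TZVP. I take the shifts one by one. For one functional, in electronic energy in the gas phase, the change from B3LYP-D3(BJ)/def2-SVP to M06-2X/6-31G(d)//B3LYP-D3(BJ)/def2-SVP raises the barrier, counted from the reactant at its lowest located minimum, by 8.5 kcal/mol. For the other, in electronic energy in the gas phase, the change from B3LYP-D3(BJ)/def2-SVP to ωB97X-D/def2-SVP//B3LYP-D3(BJ)/def2-SVP raises the barrier, counted from the reactant at its lowest located minimum, by 8.1 kcal/mol.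

The media remain. I begin with acetonitrile: going from the gas phase to a conductor-like polarizable continuum model of acetonitrile at B3LYP-D3(BJ)/def2-SVP, in electronic energy, lowers the barrier, counted from the reactant at its lowest located minimum, by 1.4 kcal/mol. With the other model of it, going from the gas phase to the SMD (solvation model based on density) continuum model of acetonitrile at B3LYP-D3(BJ)/def2-SVP, in electronic energy, lowers the barrier, counted from the reactant at its lowest located minimum, by 1.2 kcal/mol. Then toluene: going from the gas phase to a conductor-like polarizable continuum model of toluene at B3LYP-D3(BJ)/def2-SVP, in electronic energy, moves the barrier, counted from the reactant at its lowest located minimum, by 0.7 kcal/mol, which counts as about the same. Finally, going from the gas phase to the SMD (solvation model based on density) continuum model of toluene at B3LYP-D3(BJ)/def2-SVP, in electronic energy, moves the barrier, counted from the reactant at its lowest located minimum, by 1.0 kcal/mol, which counts as about the same.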